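The bonds that have to be made and broken are read off the labelled reaction `O=[C:2]1[C@H:7]2[C@H](Cl)C[C@H:6]([CH:3]=[CH:8]2)[O:1]1>>O=[C:2]=[O:1].Cl[C@@H]1C[CH:6]=[CH:3][CH:8]=[CH:7]1`. As drawn, from left to right, this step is a retro-Diels-Alder loss of carbon dioxide from the bicyclic adduct of a 2-pyrone and an alkene. Two bonds break, C7-C2 and C6-O1, and no pair of atoms that stood apart in the adduct ends up bonded. The reactant `O=[C:2]1[O:1][C@H:6]2[CH:3]=[CH:8][C@@H:7]1[C@H](Cl)C2` is a bicyclic lactone in which three bridges of two atoms each link the bridgehead carbons C6 and C7: the carbonyl carbon C2 with the ring oxygen O1, the alkene carbons C8 and C3, and a chlorine-bearing carbon with a methylene carbon. C7 carries one hydrogen and is bonded to C2, to C8 and to the chlorine-bearing carbon. C6 carries one hydrogen and is bonded to O1, to C3 and to the methylene carbon. The C2 and O1 bridge, with its carbonyl oxygen, becomes carbon dioxide `O=[C:2]=[O:1]`, where O1-C2 rises to a double bond. The other product `Cl[C@H]1[CH:7]=[CH:8][CH:3]=[CH:6]C1` is a cyclohexadiene bearing one chlorine. In it, C7-C8 and C3-C6 each rise to a double bond, and C8-C3 drops to a single bond. C7 and C6, the two ends of the diene, are each bonded to one hydrogen. The energies are electronic, in the gas phase; by reaction energy is meant the difference between the separate, relaxed molecules of the two sides; the geometries come from B3LYP-D3(BJ)/def2-SVP and stay the same at both levels. For this step the calculation gives a reaction energy of -11.5 kcal/mol at B3LYP/def2-SVP and of -5.9 kcal/mol at B3LYP-D3(BJ)/def2-SVP; the shift is +5.6 kcal/mol. Within the class, over 384 counted steps, the shift has a median of +6.2 kcal/mol, eight of ten from +5.5 kcal/mol to +7.2 kcal/mol; this step is among those counted and lies inside that span. With a further step of this class in hand, add 6.2 kcal/mol to the value at B3LYP/def2-SVP, and the result estimates its reaction energy at B3LYP-D3(BJ)/def2-SVP, with a margin of 1.0 kcal/mol (how far the span above reaches from its median); the margin is on the shift between the two levels alone, not on how accurate either level is. This step by the rule: -11.5 kcal/mol plus 6.2 kcal/mol comes to -5.3 kcal/mol; the calculation at B3LYP-D3(BJ)/def2-SVP has -5.9 kcal/mol; 0.6 kcal/mol apart, inside the margin.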